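The question: which bonds change in the step `N#CCC[N+:3]([B-:6](F)(F)[CH2:9][CH:2]=[CH2:1])=[CH2:8]>>N#CCC[N:3]([B:6](F)F)[CH2:8][CH2:1][CH:2]=[CH2:9]`, what does its transition state look like, and what does the climb to it cost?

The ring in which the bonds change runs through six atoms: C1, C2, C9, B6, N3 and C8. In the reactant this ring stands open between C1 and C8, the two methylene ends of the chain. C8 is doubly bonded to N3, N3 is bonded to B6, B6 is bonded to C9, C9 is bonded to C2, and C2 is doubly bonded to C1. As drawn, N3 bears a formal positive charge and B6 a formal negative charge. B6 also carries two fluorine atoms, and N3 carries a two-carbon chain that ends in the cyano group. Neither of these substituents lies in the ring.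

The step drawn here, read from left to right, is a transfer of the allyl group from boron to the imine carbon within the adduct of an allylborane with an imine, over a ring of six, giving an aminoborane.

C1-C8 forms and C9-B6 breaks. C2-C9 rises to a double bond, while C1-C2 and N3-C8 each drop to a single bond. In the product both formal charges are gone, and N3 and B6 are still joined. Three questions are open. How far have the forming and breaking bonds come at the saddle point? Where does that point lie between reactant and product? Does electron density arrive at C8, the carbon of the carbon-nitrogen double bond?

Charges are IAO charges and bond orders are Wiberg bond orders in the IAO basis, at B3LYP-D3(BJ)/def2-SVP. The six ring atoms form a chair at the transition state, and the optimised structure has 2.10 Å for C1-C8 and 1.80 Å for C9-B6 at the transition state. The bond orders of these two bonds are C1-C8 with a bond order of 0.43 and C9-B6 with a bond order of 0.60. For the bond that breaks, the starting point is C9-B6 at 1.64 Å at the reactant end of the path, and the bond that forms finishes as C1-C8 at 1.54 Å at the product end of the path. In terms of progress, C1-C8 stands at 42% of its change in bond order at the transition state, and C9-B6 stands at 28% of its change in bond order. Across the pair, the two forming and breaking bonds have made 35% of their change in bond order on average. This is an early transition state, and the path runs in one stage.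

For the electrons, the charge at the imine carbon runs from a charge of -0.04 e on C8 at the reactant end of the path to a charge of -0.09 e on C8 at the transition state. At the other end of the new bond, the values run from a charge of -0.33 e on C1 at the reactant end of the path to a charge of -0.31 e on C1 at the transition state.

What remains is the energy. Unless something else is named, an energy here is an electronic energy at ωB97M-V/def2-TZVP on geometries from B3LYP-D3(BJ)/def2-SVP in the gas phase and a barrier is counted from the reactant at its lowest located minimum. The climb to the saddle point in the calculation is a barrier that comes to 8.0 kcal/mol above the reactant at its lowest located minimum, in electronic energy at ωB97M-V/def2-TZVP//B3LYP-D3(BJ)/def2-SVP in the gas phase. Where does the step end? The chain of bond changes closes with a reaction energy of -24.6 kcal/mol between the reactant and the product, each at its lowest located minimum, in electronic energy at ωB97M-V/def2-TZVP//B3LYP-D3(BJ)/def2-SVP in the gas phase.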